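How high is the barrier of this step, when one saddle point can be quoted as so many different numbers?

Start with the drawing: `Fc1ccc([N+:3]#[C-:7])cc1.Cl[c:8]1[n:9][n:2][c:6](Cl)[n:5][n:11]1>>Fc1ccc([N:3]=[C:7]2[C@@:8]3(Cl)[N:9]=[N:2][C@:6]2(Cl)[N:5]=[N:11]3)cc1`. C6 and C8 each carry a chlorine, and each sits between two ring nitrogens: N2 and N5 beside C6, N9 and N11 beside C8. C7 is the terminal carbon of the isocyanide, bonded to N3, and N3 carries the fluorophenyl ring. The step drawn here, read from left to right, is a [4+1] cycloaddition of an isocyanide to a 1,2,4,5-tetrazine. C7-C8 and C7-C6 are the new bonds, and on the right C7 bridges C6 and C8. C7-N3 is drawn as a triple bond on the left and as a double bond on the right.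

The forecaster pictured C7 as a carbene-like carbon with a lone pair and an empty orbital. It reasoned that the chlorines would make C6 and C8 more electrophilic. The forecaster argued that the entry cost would lie mainly in the distortion that brings C6 and C8 toward one carbon. The forecaster reasoned that the two new carbon-carbon single bonds should outweigh the lost ring stabilization and the cost of the cage. It concluded that the step would run downhill.

Now to the calculation. Unless something else is named, an energy here is an electronic energy at ωB97M-V/def2-TZVP on geometries from B3LYP-D3(BJ)/def2-SVP in the gas phase and a barrier is counted from the separated molecules. The saddle point stands at a barrier of 14.2 kcal/mol at ωB97M-V/def2-TZVP//B3LYP-D3(BJ)/def2-SVP in the gas phase, in electronic energy, above the separated molecules. The blind forecast of 15.0 kcal/mol for the barrier in electronic energy above the separated molecules at ωB97M-V/def2-TZVP//B3LYP-D3(BJ)/def2-SVP in the gas phase proved 0.8 kcal/mol too high, which counts as a hit.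

That figure is the bare electronic energy, and the other kinds of energy start from it. Zero-point energy is the vibrational energy that a molecule retains even in its lowest vibrational state. With that term included, the climb comes to a barrier of 15.1 kcal/mol at ωB97M-V/def2-TZVP//B3LYP-D3(BJ)/def2-SVP in the gas phase, in electronic energy with zero-point energy, above the separated molecules. Enthalpy gives a barrier of 14.7 kcal/mol at ωB97M-V/def2-TZVP//B3LYP-D3(BJ)/def2-SVP in the gas phase, in enthalpy, above the separated molecules. Free energy comes next, with a barrier of 25.9 kcal/mol at ωB97M-V/def2-TZVP//B3LYP-D3(BJ)/def2-SVP in the gas phase, in free energy (harmonic, 1 atm), above the separated molecules. A separate treatment of the low modes brings a barrier of 27.6 kcal/mol at ωB97M-V/def2-TZVP//B3LYP-D3(BJ)/def2-SVP in the gas phase, in free energy (low modes after Grimme, 1 atm), above the separated molecules. The other standard state gives a barrier of 24.0 kcal/mol at ωB97M-V/def2-TZVP//B3LYP-D3(BJ)/def2-SVP in the gas phase, in free energy (harmonic, 1 M), above the separated molecules. With both changes in place, the calculation arrives at a barrier of 25.7 kcal/mol at ωB97M-V/def2-TZVP//B3LYP-D3(BJ)/def2-SVP in the gas phase, in free energy (low modes after Grimme, 1 M), above the separated molecules.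

Now keep the geometries and change the method: the barrier in electronic energy above the separated molecules in the gas phase, always with the saddle point and the minima on both sides as optimised at B3LYP-D3(BJ)/def2-SVP, comes to 9.7 kcal/mol at B3LYP-D3(BJ)/def2-SVP, 4.3 kcal/mol at PBE0-D3(BJ)/def2-SVP, 7.6 kcal/mol at PBE0-D3(BJ)/def2-TZVP, 12.0 kcal/mol at ωB97X-D/def2-SVP and 14.2 kcal/mol at ωB97M-V/def2-TZVP. Take these one at a time against the level of the geometries. For the first hybrid functional on the small basis, going from B3LYP-D3(BJ)/def2-SVP to PBE0-D3(BJ)/def2-SVP//B3LYP-D3(BJ)/def2-SVP, in electronic energy in the gas phase, lowers the barrier, counted from the separated molecules, by 5.4 kcal/mol. With the triple-zeta basis, going from B3LYP-D3(BJ)/def2-SVP to PBE0-D3(BJ)/def2-TZVP//B3LYP-D3(BJ)/def2-SVP, in electronic energy in the gas phase, lowers the barrier, counted from the separated molecules, by 2.1 kcal/mol. The remaining comparison runs the other way: going from B3LYP-D3(BJ)/def2-SVP to ωB97X-D/def2-SVP//B3LYP-D3(BJ)/def2-SVP, in electronic energy in the gas phase, raises the barrier, counted from the separated molecules, by 2.3 kcal/mol.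

Last comes where the step leads. The path ends with a reaction energy of 0.9 kcal/mol at ωB97M-V/def2-TZVP//B3LYP-D3(BJ)/def2-SVP in the gas phase, in electronic energy, between the minima at the two ends of the path. The geometry's own level gives a reaction energy of 3.6 kcal/mol at B3LYP-D3(BJ)/def2-SVP in the gas phase, in electronic energy, between the minima at the two ends of the path. The calculation also holds a reaction energy of -5.4 kcal/mol at ωB97M-V/def2-TZVP//B3LYP-D3(BJ)/def2-SVP in the gas phase, in electronic energy, between the separate, relaxed molecules of the two sides. The blind forecast of -14.0 kcal/mol for the reaction energy in electronic energy between the separate, relaxed molecules of the two sides at ωB97M-V/def2-TZVP//B3LYP-D3(BJ)/def2-SVP in the gas phase proved 8.6 kcal/mol too low.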